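The bonds to be made in `CC(C)/[CH:6]=[S+:2]/[O-:1].C[C:5](c1ncco1)=[CH2:4]>>CC(C)[C@H:6]1[S:2][O:1][CH2:4][C@:5]1(C)c1ncco1` are C6-C5 and O1-C4. C6-S2 drops to a single bond, and C5-C4 drops to a single bond. C6 and C5 start out in different molecules, as do O1 and C4.

The step drawn here, read from left to right, is a 1,3-dipolar cycloaddition of a sulfine (a thiocarbonyl oxide) to an alkene.

On the left stands `CC(C)/[CH:6]=[S+:2]/[O-:1]`. Its C6 carries an isopropyl group and one hydrogen and is doubly bonded to S2. S2 bears the formal positive charge and is joined to O1, which bears the formal negative charge. The partner is `C[C:5](c1ncco1)=[CH2:4]`. Its C5 carries a methyl group and the oxazole ring and is doubly bonded to C4, a methylene end.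

On the right stands `CC(C)[C@H:6]1[S:2][O:1][CH2:4][C@:5]1(C)c1ncco1`, with a five-membered ring in which C6 is bonded to S2, S2 to O1, O1 to C4, C4 to C5, and C5 to C6. The isopropyl group stays on C6, and the methyl group and the oxazole ring stay on C5. S2 now stands between C6 and O1 in a neutral ring.

Energies and bond orders come next. What follows is electronic energy at B3LYP-D3(BJ)/def2-SVP in the gas phase wherever nothing else is named, with each barrier counted from the complex of the two partners. Throughout, the bond orders are of Wiberg's kind, in the IAO basis and the charges are IAO charges.

Does the path hold one stage or several? The path runs in one stage.

The calculation locates an endo transition state whose reacting atoms form a ring of five atoms. Endo and exo go by the alkene's methyl group here, and not by its aryl group. Where on the path does it lie? The transition state lies at 47% of the stretch of the path in which the bonds change, and judged by how far the bond changes have come, the transition state is early.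

The two pairs of atoms to look at are C6 with C5 and O1 with C4. Where do they stand at the transition state? 47% into the stretch of the path in which the bonds change, the electronic energy at B3LYP-D3(BJ)/def2-SVP in the gas phase stands at 16.3 kcal/mol above the complex of the two partners; C6-C5 is 2.37 Å long (bond order 0.31), O1-C4 is 1.94 Å long (0.46).

How high is the barrier? The calculation finds a barrier in electronic energy above the complex of the two partners at B3LYP-D3(BJ)/def2-SVP in the gas phase that comes to 16.3 kcal/mol. Beside it stands a barrier in electronic energy above the complex of the two partners at ωB97M-V/def2-TZVP//B3LYP-D3(BJ)/def2-SVP in the gas phase that comes to 25.2 kcal/mol.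

Do the two new bonds change together or one after the other? C6-C5 is half changed at 61% of the stretch of the path in which the bonds change, and O1-C4 is half changed at 50% of that stretch.

The same two pairs of atoms come up again beyond the transition state. What has become of C6-C5 and O1-C4 there? 74% into the stretch of the path in which the bonds change, the electronic energy at B3LYP-D3(BJ)/def2-SVP in the gas phase stands at 3.5 kcal/mol above the complex of the two partners; C6-C5 is 2.11 Å long (bond order 0.63), O1-C4 is 1.60 Å long (0.84).

At 74% of that stretch the path is not yet at its end: the energy there lies 28.8 kcal/mol above the minimum at the product end of the path. The step as a whole comes out with a -25.3 kcal/mol reaction energy in electronic energy between the minima at the two ends of the path at B3LYP-D3(BJ)/def2-SVP in the gas phase. The def2-SVP basis is too small for the bonds of oxidised sulfur. On the same geometries the more reliable ωB97M-V/def2-TZVP gives this step a reaction energy of -21.9 kcal/mol.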